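The first reaction is drawn as `CC[CH:7](O)[C-:10]=[NH2+:8]>>CC/[C:7](O)=[CH:10]/[NH2:8]`, and four of its atoms are named below. C7 is a saturated carbon: it bears an ethyl group, a hydroxyl group and the hydrogen H7, and its fourth bond runs to C10. H7 is the one named hydrogen of the molecule, and it sits on C7 alone. C10 carries a formal negative charge and has two neighbours, C7 and N8, with a double bond to N8. N8 carries a formal positive charge and two hydrogens of its own, and it has no other neighbour.

The second reaction is drawn as `C#[C:5][C:6](C)(N)[C-:11]=[NH2+:9]>>C#[C:5]/[C:11]([NH2:9])=[C:6](/C)N`, and here too four atoms are named, all of them carbon or nitrogen. C6 is a saturated carbon: it bears a methyl group, an amino group and an ethynyl group, and its fourth bond runs to C11. C5 is the inner carbon of that ethynyl group, the one joined to C6, and its triple bond runs out to a terminal carbon with one hydrogen on it. C11 carries a formal negative charge and has two neighbours, C6 and N9, with a double bond to N9. N9 carries a formal positive charge and two hydrogens, and it too has no other neighbour.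

Across the arrow of the first reaction, H7 moves from C7 to its neighbour C10. Four bonds change. C10-H7 forms and C7-H7 breaks. N8-C10 drops to a single bond, and C7-C10 rises to a double bond. The product is one neutral molecule: N8 is now an amino group on C10, the two formal charges are gone, and C10 bears the former H7. C7 keeps its ethyl and hydroxyl groups, so the new carbon-carbon double bond has a hydroxyl group at one end and an amino group at the other, and the one hydrogen on it stands on C10. Nothing in the ethyl group changes: what moves is one atom.

Across the arrow of the second reaction, the whole ethynyl group moves from C6 to its neighbour C11, and C5 is the atom by which it travels. Four bonds change here too. C11-C5 forms and C6-C5 breaks. C11-N9 drops to a single bond, and C11-C6 rises to a double bond. The product is again one neutral molecule: N9 is now an amino group on C11, the formal charges are gone, and C11 bears the ethynyl group. C6 keeps its methyl and amino groups, so the new carbon-carbon double bond has an amino group at each end, with a methyl group on one end and an ethynyl group on the other. The triple bond is drawn unchanged on both sides of the arrow, and its terminal hydrogen takes no part in any bond that changes.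

In the first reaction the transition state has three of the four named atoms in a ring, and a bond that changes lies outside it; the second reaction's transition state has the same shape.

The two drawings share a plan. Each starts from a saturated carbon with a heteroatom group on it, next to a carbon with a formal negative charge that is double-bonded to a positively charged nitrogen. In each a group moves across one carbon-carbon bond, from the saturated carbon to the charged one, and in each the nitrogen ends as an amino group on a carbon-carbon double bond. Neither molecule holds a ring as drawn.

The drawings part in several ways. What moves is a single hydrogen in the first reaction and a two-carbon group in the second. The saturated carbon bears a hydroxyl group and an ethyl group in the first reaction, and an amino group and a methyl group in the second. The first reactant has four carbons, one oxygen and one nitrogen; the second has five carbons and two nitrogens. The first product has one hydrogen on its carbon-carbon double bond, and the second product has none there.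

Counting the bonds to hydrogen off the drawings gives nine in the first reactant: five in the ethyl group, one at H7, one in the hydroxyl group and two on N8. The second reactant has eight: three in the methyl group, two in the amino group, two on N9 and one at the end of the ethynyl group.

Read side by side, one or more of the bonds that form or break in the first reaction end at a hydrogen atom, in the second reaction none does; both start from one molecule and end as one; the two are paired because their electronic barriers lie within 5.0 kcal/mol, their heavy atoms within three, they share no molecule and are not of one class.

Each reactant holds its two formal charges on adjacent atoms, one carbon and one nitrogen, and each product is drawn neutral.

All barriers here stand at ωB97M-V/def2-TZVP on geometries from B3LYP-D3(BJ)/def2-SVP in the gas phase; each barrier is counted from the minimum at the reactant end of the path. Zero-point and thermal terms come from a frequency calculation at B3LYP-D3(BJ)/def2-SVP, at 298.15 K.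

The first reaction's barrier in kcal/mol: electronic energy 24.6; with zero-point energy 21.7; enthalpy 21.6; free energy (harmonic, 1 atm) 21.8; free energy (low modes after Grimme, 1 M) 21.8.

From electronic energy to free energy, the second reaction's barrier in kcal/mol reads 28.8 (electronic energy), 27.2 (zero-point energy added), 27.1 (enthalpy), 27.8 (free energy, harmonic, 1 atm), 27.6 (free energy, low modes after Grimme, 1 M).

Moving the standard state from 1 atm to 1 M leaves both free-energy barriers as they are: in each reaction one species goes in and one saddle point comes out. The low modes' treatment after Grimme moves the first reaction's barrier by about 0.0 and the second's by about -0.1 kcal/mol in the last step, apart from the standard state.

The second reaction's barrier is the higher in both: by 4.2 kcal/mol in electronic energy and by 5.8 kcal/mol in free energy (low modes after Grimme, 1 M), a gap wider by 1.6 kcal/mol. Zero-point energy gives -1.3, the step to enthalpy 0.0, the step to free energy -0.5 and the last step +0.2 kcal/mol to the first reaction's barrier less the second's: in sum -1.6 kcal/mol, from -4.2 kcal/mol in electronic energy to -5.8 kcal/mol in free energy (low modes after Grimme, 1 M); a plus raises the first reaction's barrier against the second's. Of the four steps zero-point energy moves the gap most; in 74 of every 100 pairs of this kind (a hydrogen at the changing bonds in one reaction alone; both from one molecule to one) drawn as this one is, computed alike, in which one step leads at all, the same step leads. With zero-point energy the first reaction's barrier changes by -2.9 and the second reaction's by -1.6 kcal/mol: the lower step, by 1.3 kcal/mol, is the first reaction's.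

C7-H7 sits on the carbon that bears the ethyl and hydroxyl groups, right beside C10. Counted molecule by molecule, the first reaction has nine modes above 2,500 cm-1 in the reactant and eight at the saddle point; the second has eight and eight; in both the first count equals the number of bonds to hydrogen atoms; in the first reaction one bond to hydrogen breaks, C7-H7, and one such mode is missing at the saddle point; in the second reaction none breaks and none is missing. Taking the stretches of bonds to hydrogen apart from everything else, the modes above 2,500 cm-1 move the first reaction's barrier by -3.9 and the second's by +0.3 kcal/mol: the first reaction's part is the lower by 4.2 kcal/mol; all other modes together move the first's by +1.0 and the second's by -1.9 kcal/mol.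

Of the two shifts as drawn, one carries a hydrogen and one an ethynyl group, and in this pair, as in 79 of 100 of its kind, the lower zero-point step is that of the reaction with a hydrogen among the atoms whose bonds form or break; here every pair of the kind is counted, whichever step leads, and only the two zero-point steps are compared. In the first reaction one stretch of a bond to hydrogen, a mode above 2,500 cm-1, is there in the reactant and not at the saddle point: that of the bond that breaks; its zero-point energy comes off the barrier; the modes above 2,500 cm-1 put 4.2 kcal/mol between the two zero-point steps, and all other modes together take back 2.9 kcal/mol of it.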